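Start with what sits on the reacting atoms. In `CC[CH:5]=[C:9]=O`, C5 carries an ethyl group and one hydrogen and is double-bonded to C9, which bears the carbonyl oxygen. In `CC(C)C=[C:2]=[O:8]`, C2 is the middle carbon of the ketene: it is double-bonded to O8 on one side and, on the other, to a carbon that carries one hydrogen and an isopropyl group. So each ketene brings one alkyl group, and in each that group stands one atom away from the central carbon.

The reaction as drawn runs `CC[CH:5]=[C:9]=O.CC(C)C=[C:2]=[O:8]>>CC[C@@H:5]1[C:9](=O)[O:8]/[C:2]1=C/C(C)C`.

The step drawn here, read from left to right, is a [2+2] cycloaddition of two ketenes to a 4-alkylidene beta-lactone (the diketene type).

Now read the bonds off the drawing. C5-C2 forms and C9-O8 forms. C5-C9 drops to a single bond, and C2-O8 drops to a single bond. The drawn product holds a four-membered ring of three carbons and one oxygen. O8 ends up bonded to both C2 and C9, and C9 keeps its other oxygen as a carbonyl. C2 keeps its double bond to the carbon with the isopropyl group, and that double bond now stands outside the ring. C5 still has its ethyl group and its hydrogen, and it is drawn with a set configuration.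

A chemist looking at this drawing wants to know how the two new bonds share the work. From the structures one would expect C5 to attack C2 as the opening move. The forecaster reasoned that C2 should be the natural site for that attack because the negative charge could spread onto O8. In the forecaster's view C9-O8 would be the ring closure, lagging behind the carbon-carbon bond. The forecaster pictured C9 as an acylium-like end that the enolate-like oxygen would reach at a later stage. The forecaster concluded that the transition state should be early. The path would then run in two stages with no minimum between them: carbon-carbon bond formation, then closure through oxygen. A figure for the barrier above the complex was guessed as well.

Time to follow the atoms along the path. Energies are given in electronic energy at B3LYP-D3(BJ)/def2-SVP in the gas phase, unless something else is named, and a barrier is counted from the complex of the two partners. The charges are IAO charges and the bond orders are of Wiberg's kind, in the IAO basis.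

The two contacts to watch are C5-C2 and C9-O8. Take a point low on the climb. At 2% of the stretch of the path in which the bonds change the electronic energy at B3LYP-D3(BJ)/def2-SVP in the gas phase is 11.6 kcal/mol above the complex of the two partners, with C5-C2 at 2.45 Å (bond order 0.09), C9-O8 at 2.84 Å (0.02).

Next comes the top of the climb, the figure any synthetic chemist asks for. How high is it? The calculation finds a 24.4 kcal/mol barrier in electronic energy above the complex of the two partners at B3LYP-D3(BJ)/def2-SVP in the gas phase. Beside it stands a 24.5 kcal/mol barrier in electronic energy above the complex of the two partners at ωB97M-V/def2-TZVP//B3LYP-D3(BJ)/def2-SVP in the gas phase. The blind forecast of 24.0 kcal/mol for the barrier in electronic energy above the complex of the two partners at B3LYP-D3(BJ)/def2-SVP in the gas phase was 0.4 kcal/mol too low, which counts as a hit.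

Where along the stretch does that top sit? The transition state comes at 45% of the stretch of the path in which the bonds change. Which of the two contacts has moved on by then? At the transition state, C5-C2 is further along than C9-O8. As for the place of the saddle point on the path, the blind forecast that the transition state would be early does not hold: judged by how far the bond changes have come, the transition state is central.

Do the two bonds move as a pair, or one behind the other? C5-C2 reaches half of its change at 31% of the stretch of the path in which the bonds change. C9-O8 reaches half of its change at 70% of that stretch. Then the sequence of the two: the blind forecast that C5-C2 would change before C9-O8 along the path holds: along the path C9-O8 lags behind C5-C2. The forecast that the path would run in two stages does not hold: the path runs in one stage.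

One more point belongs to the way down from the top, and the contact to read there is C9-O8. At 74% of the stretch of the path in which the bonds change the electronic energy at B3LYP-D3(BJ)/def2-SVP in the gas phase is 12.7 kcal/mol above the complex of the two partners, with C5-C2 at 1.53 Å (bond order 0.91), C9-O8 at 1.83 Å (0.56). At 74% of that stretch the path is not yet at its end: the energy there lies 38.8 kcal/mol above the minimum at the product end of the path. The step has a -26.1 kcal/mol reaction energy in electronic energy between the minima at the two ends of the path at B3LYP-D3(BJ)/def2-SVP in the gas phase.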